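`C[c:8]1[n:7][n:11][cH:4][n:9][n:1]1.COC(OC)[CH:5]=[CH2:6]`

Trust only what is drawn, and begin there. The six-membered ring holds four nitrogens, N1, N9, N11 and N7, and two carbons: C8 carries a methyl group and lies between N1 and N7, while C4 carries a hydrogen and lies between N9 and N11. In the alkene, C5 carries a carbon with two methoxy groups on it, and C6 is a methylene end. One reacting carbon of the ring thus bears a methyl group and the other a hydrogen, and one alkene carbon bears a substituent while the other bears none. The step as drawn is `C[c:8]1[n:7][n:11][cH:4][n:9][n:1]1.COC(OC)[CH:5]=[CH2:6]>>COC(OC)[C@@H:5]1[C@H:4]2[N:11]=[N:7][C@:8](C)([N:1]=[N:9]2)[CH2:6]1`. The step drawn here, read from left to right, is a Diels-Alder reaction of an azine with an alkene.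

Read the product side with care. C8-C6 and C4-C5 form, C6-C5 drops to a single bond, and N1-N9 and N7-N11 are drawn as double bonds. C8 and C4 are then joined by three bridges of two atoms each: C6 and C5, N7 and N11, N1 and N9. The drawing says nothing about when the two new bonds form or what they cost. The level is B3LYP-D3(BJ)/def2-SVP in the gas phase and the energies are given in electronic energy, unless something else is named; a barrier is counted from the complex of the two partners. Bond orders are Wiberg bond orders in the IAO basis and charges are IAO charges.

The pairs to watch are C8 with C6 and C4 with C5. How far apart do they stand near the start of the stretch? 3% into the stretch of the path in which the bonds change, the electronic energy at B3LYP-D3(BJ)/def2-SVP in the gas phase stands at 6.0 kcal/mol above the complex of the two partners; C8-C6 is 2.64 Å long (bond order 0.06), C4-C5 is 2.63 Å long (0.06).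

Where on the path does the transition state lie? The transition state lies at 54% of the stretch of the path in which the bonds change. And how high is the climb to it? The climb comes to a barrier of 14.8 kcal/mol in electronic energy above the complex of the two partners at B3LYP-D3(BJ)/def2-SVP in the gas phase. Beside it stands a barrier of 17.1 kcal/mol in electronic energy above the complex of the two partners at ωB97M-V/def2-TZVP//B3LYP-D3(BJ)/def2-SVP in the gas phase.

How far have C8-C6 and C4-C5 moved in bond order at that point? The two forming bonds have made 38% of their change in bond order at the transition state, on average: by that measure (under 40% early, over 60% late) it is early; where it lies on the way, in per cent of the stretch, is another measure. Is one of the two ahead there? C8-C6 and C4-C5 are about equally far along at the transition state. Does that hold along the whole path, or do the two bonds change one after the other? Along the path C8-C6 and C4-C5 change together. Where, then, does each bond reach the midpoint of its change? C8-C6 reaches half of its change at 61% of the stretch of the path in which the bonds change, and C4-C5 reaches half of its change at 62% of that stretch.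

Past the transition state, how long are C8-C6 and C4-C5? 74% into the stretch of the path in which the bonds change, the electronic energy at B3LYP-D3(BJ)/def2-SVP in the gas phase stands at 8.4 kcal/mol above the complex of the two partners; C8-C6 is 1.93 Å long (bond order 0.65), C4-C5 is 1.93 Å long (0.64). At 74% of that stretch the path is not yet at its end: the energy there lies 26.9 kcal/mol above the minimum at the product end of the path. The calculation ends on a reaction energy in electronic energy between the minima at the two ends of the path at B3LYP-D3(BJ)/def2-SVP in the gas phase that comes to -18.5 kcal/mol.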